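How high is the barrier of this step, and which of its many numbers should I quote?

Look first at what sits on the reacting atoms in `Fc1c(F)c(F)c([N:1]=[N+:4]=[N-:3])c(F)c1F.CO[C:9]#[CH:5]>>CO[c:9]1[n:3][n:4][n:1](-c2c(F)c(F)c(F)c(F)c2F)[cH:5]1`. N1 carries the pentafluorophenyl group, and N3 stands at the open end of the azide. C9 carries the methoxy group, and C5 carries a hydrogen. The drawing joins N1 to C5 and N3 to C9, so N1-C5 and N3-C9 are the two new bonds. The product is a five-membered ring of three nitrogens and two carbons.

The step drawn here, read from left to right, is a 1,3-dipolar cycloaddition of an azide to an alkyne.

Before any calculation, what could a reader guess from these groups? The forecaster reasoned that the methoxy group would make the alkyne electron-rich, and it reasoned that the pentafluorophenyl group would drain electron density from the azide. The forecaster judged that this match should lower the barrier, but it reasoned that the bending of the azide and the loss of the triple bond would still cost energy. The forecaster expected the reaction to release energy because two pi bonds would be traded for two sigma bonds and a new ring.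

Now we need a common footing for the numbers: the level is ωB97M-V/def2-TZVP//B3LYP-D3(BJ)/def2-SVP in the gas phase, the energies are given in electronic energy and a barrier is counted from the separated molecules, unless something else is named. For this saddle point the calculation finds a barrier that comes to 20.7 kcal/mol above the separated molecules, in electronic energy at ωB97M-V/def2-TZVP//B3LYP-D3(BJ)/def2-SVP in the gas phase. The blind forecast of 21.0 kcal/mol for the barrier in electronic energy above the separated molecules at ωB97M-V/def2-TZVP//B3LYP-D3(BJ)/def2-SVP in the gas phase proved 0.3 kcal/mol too high, which counts as a hit.

Keep the saddle point fixed, and let us walk through the kinds of energy one at a time. The first stop is a barrier that comes to 21.3 kcal/mol above the separated molecules, in electronic energy with zero-point energy at ωB97M-V/def2-TZVP//B3LYP-D3(BJ)/def2-SVP in the gas phase. Next comes a barrier that comes to 21.0 kcal/mol above the separated molecules, in enthalpy at ωB97M-V/def2-TZVP//B3LYP-D3(BJ)/def2-SVP in the gas phase.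

The next quantity is the one that enters the rate of a step: the difference between the transition state and the starting state with thermal motion counted in. Here the step has a barrier that comes to 31.8 kcal/mol above the separated molecules, in free energy (harmonic, 1 atm) at ωB97M-V/def2-TZVP//B3LYP-D3(BJ)/def2-SVP in the gas phase. The treatment of the low modes brings a barrier that comes to 33.7 kcal/mol above the separated molecules, in free energy (low modes after Grimme, 1 atm) at ωB97M-V/def2-TZVP//B3LYP-D3(BJ)/def2-SVP in the gas phase. A change of standard state brings a barrier that comes to 29.9 kcal/mol above the separated molecules, in free energy (harmonic, 1 M) at ωB97M-V/def2-TZVP//B3LYP-D3(BJ)/def2-SVP in the gas phase. With both changes in place, the step has a barrier that comes to 31.8 kcal/mol above the separated molecules, in free energy (low modes after Grimme, 1 M) at ωB97M-V/def2-TZVP//B3LYP-D3(BJ)/def2-SVP in the gas phase.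

So far every figure has shared one starting point. This path offers a second one. The same saddle point also has a barrier that comes to 25.2 kcal/mol above the complex of the two partners, in electronic energy at ωB97M-V/def2-TZVP//B3LYP-D3(BJ)/def2-SVP in the gas phase. That starting point also gives a barrier that comes to 25.6 kcal/mol above the complex of the two partners, in free energy (low modes after Grimme, 1 atm) at ωB97M-V/def2-TZVP//B3LYP-D3(BJ)/def2-SVP in the gas phase.

Finally, let us follow the path to the triazole ring at its far end. The step shows a reaction energy that comes to -73.8 kcal/mol between the minima at the two ends of the path, in electronic energy at ωB97M-V/def2-TZVP//B3LYP-D3(BJ)/def2-SVP in the gas phase. The geometry level shows a reaction energy that comes to -71.0 kcal/mol between the minima at the two ends of the path, in electronic energy at B3LYP-D3(BJ)/def2-SVP in the gas phase. The two sides show a reaction energy that comes to -78.2 kcal/mol between the separate, relaxed molecules of the two sides, in electronic energy at ωB97M-V/def2-TZVP//B3LYP-D3(BJ)/def2-SVP in the gas phase. The blind forecast of -62.0 kcal/mol for the reaction energy in electronic energy between the separate, relaxed molecules of the two sides at ωB97M-V/def2-TZVP//B3LYP-D3(BJ)/def2-SVP in the gas phase proved 16.2 kcal/mol too high.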